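The 4-pyridyl member: `O=[C:2]1[CH2:7]/[C:1](=C/c2ccncc2)[O:8]1>>O=[C:2]=[CH2:7].C(c1ccncc1)=[C:1]=[O:8]`. The (trimethylsilyl)methyl member: `C[Si](C)(C)C/C=[C:1]1/[CH2:7][C:2](=O)[O:8]1>>C[Si](C)(C)CC=[C:1]=[O:8].O=[C:2]=[CH2:7]`. The two reactions shown share their class: either one, taken from left to right as drawn, is a [2+2] cycloreversion of a 4-alkylidene beta-lactone to two ketenes.

The single change between the two structures is one group: a pyridine ring attached through its position opposite the nitrogen in the 4-pyridyl member, and a methylene carbon bearing a trimethylsilyl group in the (trimethylsilyl)methyl member. The left-hand side of each reaction holds one molecule, a four-membered ring of C1, C7, C2 and O8, in which C2 carries the carbonyl oxygen and C1 carries an exocyclic carbon-carbon double bond. The right-hand side holds two molecules. One is the unsubstituted ketene, built from C7 and C2 with the carbonyl oxygen, and it is common to both reactions. The other is a ketene containing C1 and O8 and bearing the changed group. In both reactions, C7-C1 breaks and C2-O8 breaks. C7-C2 rises to a double bond, and O8-C1 rises to a double bond. On the left-hand side, the changed group is bonded to the exocyclic carbon doubly bonded to C1. On the right-hand side, it is bonded to the ketene carbon attached to C1. On both sides, it stands further off from the atoms whose bonds change, with one carbon between it and C1.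

Two reaction energies within 1.0 kcal/mol of each other are too close to call; otherwise the more negative one is named as the lower; either member's reaction energy is a difference between the separate, relaxed molecules of the two sides: right-hand side less left-hand side; neither the kind of energy nor the medium changes: each number is an electronic reaction energy in the gas phase; the same structures, those optimised at B3LYP-D3(BJ)/def2-SVP, are used at both levels. Taken at B3LYP-D3(BJ)/def2-SVP, the reaction energy is 28.1 kcal/mol in the 4-pyridyl member's case and 31.0 kcal/mol in the (trimethylsilyl)methyl member's; the 4-pyridyl member's reaction energy is the lower of the two, by 2.9 kcal/mol. The 4-pyridyl member has a reaction energy of 27.3 kcal/mol at ωB97M-V/def2-TZVP, the (trimethylsilyl)methyl member one of 30.7 kcal/mol: a difference of 3.4 kcal/mol, and the 4-pyridyl member lies lower. On paper, the (trimethylsilyl)methyl member's reaction forwards and the 4-pyridyl member's backwards add up to an exchange, whose energy is the (trimethylsilyl)methyl member's reaction energy less the 4-pyridyl member's. Putting ωB97M-V/def2-TZVP in place of B3LYP-D3(BJ)/def2-SVP shifts the 4-pyridyl member's reaction energy by -0.8 kcal/mol and the (trimethylsilyl)methyl member's by -0.3 kcal/mol; the difference reads +2.9 kcal/mol at B3LYP-D3(BJ)/def2-SVP and +3.4 kcal/mol at ωB97M-V/def2-TZVP and so changes by 0.5 kcal/mol. From 41 reactions of this class 40 pairs were formed and counted: the median shift of a reaction energy is 0.3 kcal/mol in size, the median change of a difference 0.3 kcal/mol; eight in ten differences change by 0.6 kcal/mol or less; for the 34 pairs that can be ranked at B3LYP-D3(BJ)/def2-SVP, the ranking at ωB97M-V/def2-TZVP is the same in 33, reversed in none and too close to call in 1; this pair was itself counted for the class. Given a further pair from this class, the difference at B3LYP-D3(BJ)/def2-SVP is kept as the estimate at ωB97M-V/def2-TZVP, with 0.6 kcal/mol either way covering eight cases out of ten; of the 34 ranked pairs the ranking survives in 33; in this class one reaction energy alone shifts no more than a difference changes: 0.3 kcal/mol against 0.3 kcal/mol in the median; what is measured is the change of level, not the error of either level. The rule, applied to this pair, misses by 0.5 kcal/mol, within the 0.6 kcal/mol allowed; and the 4-pyridyl member keeps the lower reaction energy from B3LYP-D3(BJ)/def2-SVP to ωB97M-V/def2-TZVP.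

How often such an estimate holds was counted on some computed cases of the class; for further cases it may hold less often.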